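A bromine atom on a furan ring and a cyano group on an alkyne stand on or next to the reacting atoms of `Br[c:9]1o[cH:7][cH:8][cH:5]1.N#C[C:2]#[CH:4]>>N#C[C:2]1=[CH:4][C@H:7]2O[C@:9]1(Br)[CH:5]=[CH:8]2`. As drawn, from left to right, this step is a Diels-Alder reaction with an alkyne as the dienophile.

What is the first molecule? `Br[c:9]1[cH:5][cH:8][cH:7]o1` is a furan with five ring atoms: the ring oxygen and the carbons C9, C5, C8 and C7, in that sequence around the ring. The oxygen joins C9 to C7. C9 carries the bromine, while C5, C8 and C7 each carry a hydrogen. In the usual drawing of a furan, C9-C5 and C8-C7 are the two double bonds, and C5-C8 is the single bond that links them.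

What is the second molecule? `[CH:4]#[C:2]C#N` has a triple bond between C2 and C4. C2 carries the cyano group and C4 carries a hydrogen.

Which atoms are joined? The ends of the diene are C9 and C7, and each is bonded to the ring oxygen. The ends of the alkyne are C2 and C4. C9 pairs with C2, which puts the bromine-bearing carbon next to the cyano-bearing carbon. C7 pairs with C4, and each of these carries a hydrogen.

Which bonds change? Two bonds form, C9-C2 and C7-C4, and none breaks. C9-C5 drops to a single bond, C8-C7 drops to a single bond, and C5-C8 rises to a double bond. C2-C4, a triple bond in the alkyne, is a double bond in the product. At the saddle point the reacting atoms form a ring of six atoms.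

What is new in the product, `N#C[C:2]1=[CH:4][C@@H:7]2[CH:8]=[CH:5][C@@:9]1(Br)O2`? A carbon ring now runs through C9, C2, C4, C7, C8 and C5, and the former furan oxygen bridges C9 and C7. C9 bears the bromine and the oxygen with two ring carbons, and C2 bears the cyano group on its new double bond.

In this class two molecules meet at the saddle point; level, geometries and harmonic frequencies: B3LYP-D3(BJ)/def2-SVP; ideal gases, 298.15 K, 1 atm each; barriers count from the separated molecules. The Gibbs free energy of activation is the electronic barrier plus the changes in zero-point energy and thermal enthalpy, plus the entropy term, which is minus the temperature times the change in entropy. In electronic energy 16.8 kcal/mol, in free energy 28.4 kcal/mol: this reaction's correction comes to +11.6 kcal/mol. By itself the entropy term is +11.7 kcal/mol: two molecules that moved freely are one unit at the saddle point, and that motion is now vibration. 78 reactions of the class are counted: their median correction is +12.2 kcal/mol, and four of five run from +11.3 kcal/mol to +12.6 kcal/mol; here it lies inside that range. Among these reactions a correction of +12.2 kcal/mol brought the electronic barrier to the one in free energy, within a margin of 0.9 kcal/mol, in at least four cases in five. This reaction's own sum, 29.0 kcal/mol, misses the computed 28.4 kcal/mol by 0.6 kcal/mol: inside the margin.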